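The bonds to be made and broken can be read from the labels of the reaction `C[Si:6](C)(C)[N:7]1C[C@H](C2CC2)[C:1]1=[O:2]>>C[Si:6](C)(C)[O:2][C:1]1=[N:7]C[C@@H]1C1CC1`. The step drawn here, read from left to right, is a 1,3-shift of a silyl group from nitrogen to oxygen. The reactant is a four-membered cyclic amide, and its ring runs through N7, a methylene carbon, a methine carbon and the carbonyl carbon C1. The ring nitrogen N7 has three neighbours: Si6, C1 and the methylene carbon. It bears no hydrogen. Si6 carries three methyl groups in addition to N7, and these three stay on it in the product. C1 is joined to N7 by a single bond and to O2 by a double bond, and its third neighbour is the methine carbon, which bears one hydrogen and a cyclopropyl group. O2 stands outside the ring and has C1 as its sole neighbour. Si6 and O2 share no bond in the reactant, and the path between them runs through N7 and C1. Si6-O2 forms and Si6-N7 breaks. N7-C1 rises to a double bond, and C1-O2 drops to a single bond. The methylene carbon, the methine carbon and the cyclopropyl group lie outside this set of changes, and the methine carbon has the same configuration on both sides as drawn. The product keeps a four-membered ring, which now holds a double bond between C1 and N7, while C1 carries a trimethylsilyloxy group through O2. Both barriers are electronic energies in the gas phase, counted from the reactant at its lowest located minimum, on geometries from B3LYP-D3(BJ)/def2-SVP. The barrier of this step: 36.3 kcal/mol at M06-2X/def2-TZVP; 34.7 kcal/mol at ωB97M-V/def2-TZVP; the move, -1.6 kcal/mol. In its class, 92 steps computed alike, the same change comes to -1.3 kcal/mol in the median and to between -1.7 kcal/mol and -0.8 kcal/mol in eight of ten: this step lies inside that span. For a next step of this class computed alike: add the class's median to the barrier at M06-2X/def2-TZVP and allow for 0.5 kcal/mol: in eight of ten or more of these steps the sum lay that near the barrier at ωB97M-V/def2-TZVP. For this step the sum is 35.0 kcal/mol and the barrier at ωB97M-V/def2-TZVP 34.7 kcal/mol: 0.3 kcal/mol apart, within the allowance; with nothing added the two barriers lie 1.6 kcal/mol apart; this step is itself among the 92 steps counted.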